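`c1ccc([CH:5]=[N+:6]=[N-:8])cc1.FC(F)(F)[C:9]#[CH:2]>>FC(F)(F)[C:9]1=[CH:2][N:8]=[N:6][C@@H:5]1c1ccccc1`

`CC(=O)[CH:5]=[N+:6]=[N-:8].FC(F)(F)[C:9]#[CH:2]>>CC(=O)[C@@H:5]1[N:6]=[N:8][CH:2]=[C:9]1C(F)(F)F`

Taken from left to right as drawn, the one reaction is a 1,3-dipolar cycloaddition of a diazo compound to an alkyne and so is the other.

The single change between the two structures is the group on C5: a phenyl ring in the phenyl member, an acetyl group in the acetyl member. On the left-hand side of each reaction stand two separate molecules. One is the diazo compound, a chain of C5, N6 and N8 with a formal positive charge on N6 and a formal negative charge on N8; C5 carries one hydrogen and the varied group. The other is the alkyne common to both members, with a triple bond C9-C2, a trifluoromethyl group on C9 and a hydrogen on C2. On the right-hand side of each reaction stands one neutral molecule, a five-membered ring of C5, N6, N8, C2 and C9. The new bonds are the same in both members: C5-C9 forms and N8-C2 forms. C5-N6, double on the left-hand side, drops to a single bond. C9-C2, triple on the left-hand side, is a double bond on the right-hand side. The formal charges on N6 and N8 are gone. On both sides the varied group stands directly on C5, one of the atoms whose bonds change: the end carbon of the diazo chain on the left-hand side, the ring carbon between N6 and C9 on the right-hand side. The phenyl member joins its group to C5 through a ring carbon, the acetyl member through the carbonyl carbon.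

The four reaction energies are electronic energies, computed at B3LYP-D3(BJ)/def2-SVP; a difference of 1.0 kcal/mol or less is too close to call; above that, the lower reaction energy is the more negative or less positive one; right-hand side less left-hand side, taken between the separate, relaxed molecules of the two sides: that is either member's reaction energy; the structures of reactants and products were optimised once, in the gas phase, and both media use them.

In the gas phase the phenyl member shows a reaction energy of -54.5 kcal/mol, the acetyl member one of -50.3 kcal/mol; the difference comes to 4.2 kcal/mol, and the lower value belongs to the phenyl member.

Taken in a conductor-like polarizable continuum model of toluene, the reaction energy is -55.0 kcal/mol in the phenyl member's case and -50.1 kcal/mol in the acetyl member's: a difference of 4.9 kcal/mol, and the phenyl member lies lower.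

The difference, the acetyl member's reaction energy less the phenyl member's, is itself a reaction energy: that of a formal exchange, the acetyl member's reaction run forwards and the phenyl member's run backwards.

As the medium changes, the phenyl member's reaction energy shifts by -0.5 kcal/mol, the acetyl member's by +0.2 kcal/mol; that takes the difference from +4.2 kcal/mol to +4.9 kcal/mol: a change of 0.7 kcal/mol.

For this class the count runs over 329 pairs, which draw on 315 reactions: this change of medium shifts a reaction energy by 0.5 kcal/mol and the difference within a pair by 0.3 kcal/mol, median sizes; in eight pairs out of ten the difference changes by at most 0.8 kcal/mol; a lower member is named in the gas phase in 261 pairs; in the conductor-like model of toluene that member stays lower in 241, gives way in none, and the call is too close in 20; this pair is part of that count.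

On a further pair from this class, the difference in the gas phase serves as the estimate in the conductor-like model of toluene, to within 0.8 kcal/mol eight times out of ten; the lower member stays the lower in 241 of 261 pairs that can be ranked; the 0.3 kcal/mol of a difference compares with 0.5 kcal/mol for a reaction energy on its own: larger, though not double; the 0.8 kcal/mol reflects how the differences scatter, not how accurate the continuum model is.

In this pair the difference changes by 0.7 kcal/mol, within the rule's 0.8 kcal/mol; and the phenyl member keeps the lower reaction energy from the gas phase to the conductor-like model of toluene.

How often such an estimate holds was counted on some computed cases of the class; for further cases it may hold less often.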